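The groups on and next to the reacting atoms can be read straight off the reaction as drawn: `Fc1ccc([C:5]#[N+:6][CH2-:4])cc1.COC(=O)OC[C:2]#[CH:1]>>COC(=O)OC[C:2]1=[CH:1][C:5](c2ccc(F)cc2)=[N:6][CH2:4]1`. The step drawn here, read from left to right, is a 1,3-dipolar cycloaddition of a nitrile ylide to an alkyne.

What does the ylide bring? In `[CH2-:4][N+:6]#[C:5]c1ccc(F)cc1`, C4 is a methylene end with a formal negative charge, bonded to N6, which bears a formal positive charge and a triple bond to C5. C5 carries a phenyl ring with a fluorine para to it, and it holds no hydrogen.

What does the alkyne bring? In `[CH:1]#[C:2]COC(=O)OC`, C1 is the terminal carbon and bears one hydrogen. C2 is the inner carbon of the triple bond. Next to it stands a methylene group, whose oxygen is the link to a methyl carbonate group.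

Which new bonds join the two molecules? Two bonds form. C5-C1 links the aryl-bearing carbon of the ylide to the terminal alkyne carbon, and C4-C2 links the methylene end to the carbon that bears the side chain.

What becomes of the multiple bonds? C1-C2, a triple bond in the alkyne, is drawn as a double bond in `COC(=O)OCC1=CC(c2ccc(F)cc2)=NC1`. The carbon-nitrogen triple bond of the ylide is drawn as a double bond there as well, and the formal charges are gone.

What ring results? The product is drawn with a five-membered ring of four carbons and one nitrogen.

Barriers are told in electronic energy, at B3LYP-D3(BJ)/def2-SVP; the structures are the gas-phase ones throughout, and a solvent model is laid on them in single-point calculations; a barrier is counted from the separated molecules. This step's barrier is 3.2 kcal/mol in the gas phase and 3.5 kcal/mol in a conductor-like polarizable continuum model of toluene, and the shift is +0.3 kcal/mol. Among the steps counted for the class, 305 in all, the median of the shifts is +1.0 kcal/mol, and +0.6 kcal/mol to +1.4 kcal/mol is the span of eight in ten; this step belongs to those counted and lies below that span. Turning to a further step of this class, add 1.0 kcal/mol to its barrier in the gas phase to estimate the one in the conductor-like model of toluene, plus or minus 0.4 kcal/mol, the farthest that the span runs from its median; the margin tells how well the one medium's barrier can stand in for the other's, nothing on the continuum model's accuracy. For the step at hand, 3.2 kcal/mol plus 1.0 kcal/mol gives 4.2 kcal/mol; the calculation in the conductor-like model of toluene gives 3.5 kcal/mol; the gap, 0.7 kcal/mol, lies outside the margin; without the 1.0 kcal/mol of the rule the gap is 0.3 kcal/mol, the smaller of the two: here the 1.0 kcal/mol takes the estimate further off.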